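`C/[N:2]=[N+:3](\C)[N-:7]C.FC(F)(F)[C:5]#[CH:1]>>C[N:2]1[N:3](C)[N:7](C)[C:5](C(F)(F)F)=[CH:1]1`

`C/[N:2]=[N+:3](\C)[N-:7]C.c1csc([C:5]#[CH:1])c1>>C[N:2]1[N:3](C)[N:7](C)[C:5](c2cccs2)=[CH:1]1`

The pair shown is made of two reactions of a single class: from left to right as drawn, a 1,3-dipolar cycloaddition of an azimine to an alkyne each time.

The one change between the two drawings is the group on C5: a trifluoromethyl group in the trifluoromethyl member, a 2-thienyl group in the 2-thienyl member. On the left-hand side of each reaction stand two separate molecules. One is the same azimine in both members, an open chain of three nitrogens, N2, N3 and N7, each carrying a methyl group, with a formal plus charge on N3 and a formal minus charge on N7. The other is a terminal alkyne, with C1 as the end carbon bearing hydrogen and C5 as the carbon bearing the group. On the right-hand side stands one molecule, a five-membered ring of N2, N3, N7, C5 and C1, drawn with no formal charges. Two bonds are new in both members: N2-C1 and N7-C5. The N2-N3 double bond drops to a single bond, and the C1-C5 triple bond drops to a double bond. No bond is drawn as broken outright. On the left-hand side the changed group sits on C5, an alkyne carbon; on the right-hand side it sits on C5 as a ring carbon, directly on an atom whose bonds change, the atom where the new N7-C5 bond ends.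

The level B3LYP-D3(BJ)/def2-SVP and electronic energy are common to the four reaction energies; lower means further towards the negative; at 1.0 kcal/mol or less apart, two reaction energies are too close to call; for both members the reaction energy is taken between the separate, relaxed molecules of the two sides, right-hand side less left-hand side; the same structures, those optimised in the gas phase, are used in both media.

Taken in the gas phase, the reaction energy is -61.2 kcal/mol in the trifluoromethyl member's case and -55.2 kcal/mol in the 2-thienyl member's; the difference comes to 6.0 kcal/mol, and the lower value belongs to the trifluoromethyl member.

In a conductor-like polarizable continuum model of acetonitrile, -56.6 kcal/mol is computed as the reaction energy of the trifluoromethyl member, -50.0 kcal/mol as that of the 2-thienyl member; the trifluoromethyl member's reaction energy is the lower of the two, by 6.6 kcal/mol.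

The difference, the 2-thienyl member's reaction energy less the trifluoromethyl member's, is itself a reaction energy: that of a formal exchange, the 2-thienyl member's reaction run forwards and the trifluoromethyl member's run backwards.

The shifts from the gas phase to the conductor-like model of acetonitrile are +4.6 kcal/mol (the trifluoromethyl member) and +5.2 kcal/mol (the 2-thienyl member); with its sign, the difference is +6.0 kcal/mol before and +6.6 kcal/mol after the change, 0.6 kcal/mol apart.

Within the class (570 counted pairs from 377 reactions), this change of medium shifts a reaction energy by 6.7 kcal/mol and the difference within a pair by 1.4 kcal/mol, median sizes; in eight pairs out of ten the difference changes by at most 3.1 kcal/mol; ranking is possible in the gas phase for 447 pairs: in the conductor-like model of acetonitrile the ranking comes out the same in 399, opposite in 4, too close to call in 44; that count includes this pair.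

If the pair is a new one of this class, the difference in the gas phase is kept as the estimate in the conductor-like model of acetonitrile, with 3.1 kcal/mol either way covering eight cases out of ten; the ranking is kept in 399 of 447 ranked pairs; the 1.4 kcal/mol of a difference compares with 6.7 kcal/mol for a reaction energy on its own: at least double; agreement between the two settings is counted; the accuracy of the continuum model is a separate matter.

For this pair the rule is off by 0.6 kcal/mol, a miss within the 3.1 kcal/mol that covers eight pairs in ten; in the gas phase as in the conductor-like model of acetonitrile, the lower reaction energy belongs to the trifluoromethyl member.

How often such an estimate holds was counted on some computed cases of the class; for further cases it may hold less often.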